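What bonds have to be made and broken in `C/[N:5]=[CH:3]/[C:9](C1CCC1)=[N+:2]=[N-:7]>>C[n:5]1[cH:3][c:9](C2CCC2)[n:2][n:7]1`? The step drawn here, read from left to right, is a ring closure of an alpha-diazoimine to a 1,2,3-triazole.

Start with the left side. You have an open chain that holds two functions: an imine, with its double bond between N5 and C3, and a diazo group, in which C9 is double-bonded to N2 and N2 is double-bonded to N7. The formal charges of that group are plus on N2 and minus on N7. Now the right side: a neutral five-membered ring of three nitrogens and two carbons, with no formal charge left anywhere in the drawing.

How many new sigma bonds do you need? One: N5-N7 forms, joining the imine nitrogen to the terminal nitrogen of the diazo group, and that closes the ring. What is broken? Nothing: every atom that was bonded on the left stays bonded to the same partner on the right. What changes besides is the placing of the double bonds. Write the ring with alternating single and double bonds and you see it: N5-C3 and C9-N2 each drop to a single bond, and C3-C9 rises to a double bond. What sits at these atoms? N5 carries a methyl group, C3 a hydrogen, and C9 a cyclobutyl ring.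

In this class one molecule becomes another; geometries, harmonic frequencies and energies are all computed at B3LYP-D3(BJ)/def2-SVP in the gas phase; the two reaction energies told here are taken between the reactant and the product, each at its lowest located minimum, as the product side's energy less the reactant side's; free energies are for ideal gases at 298.15 K, each species at 1 atm. A correction of +2.2 kcal/mol leads from this step's reaction energy of -22.5 kcal/mol in electronic energy to -20.3 kcal/mol in free energy. The number of molecules stays the same, so translation and nearly all rotation carry over: the entropy term alone comes to +0.9 kcal/mol; beside the entropy term stands +1.3 kcal/mol of zero-point energy and thermal enthalpy. Taking every class together, over 14,077 computed steps in which one molecule becomes another, none larger than 26 non-hydrogen atoms, the median correction is 0.0 kcal/mol, four in five from -1.7 kcal/mol to +2.8 kcal/mol; a step of an unknown class can go by its electronic reaction energy alone, give or take 2.8 kcal/mol. The 92 steps counted for this class have their median correction at +3.1 kcal/mol, and four in five of the corrections lie between +2.3 kcal/mol and +3.7 kcal/mol; the step told here stands under that range. The reaction energy in free energy of a further step of this class is estimated by its electronic reaction energy plus 3.1 kcal/mol, the margin being 0.8 kcal/mol, that range's farthest reach from its median; it is the correction's spread that the margin measures: how accurate the reaction energy is at this level is another matter. This step by the coarser rule: -22.5 kcal/mol unchanged, against -20.3 kcal/mol from the calculation, a gap of 2.2 kcal/mol, inside that rule's margin of 2.8 kcal/mol. By the class's median, -22.5 kcal/mol plus 3.1 kcal/mol, the estimate for this step is -19.4 kcal/mol: a gap of 0.9 kcal/mol to the computed -20.3 kcal/mol, outside the class's margin of 0.8 kcal/mol; here the class's rule comes nearer.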